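How far along its path does the saddle point of this step lie, and does this step go with its class?

Let us take it slowly, and begin at the reactant end of the path, before any bond has started to change, with the reaction as drawn: `C1CC1[C:3]1=[CH:6][CH:4]=[CH:7][C@@H:8]1[SiH3:2]>>C1CC1[C@:3]1([SiH3:2])[CH:8]=[CH:7][CH:4]=[CH:6]1`. As drawn, from left to right, this step is a [1,5]-sigmatropic shift of a silyl group around a cyclopentadiene ring.

Look at the left-hand structure atom by atom. It is a five-membered ring of carbon atoms with two double bonds and one saturated ring carbon. Walk round that ring and you meet C3, C6, C4, C7 and C8, and from C8 you are back at C3. The two double bonds are C3-C6 and C4-C7. C8 is the saturated carbon: it bears the silyl group through Si2, and one hydrogen. Its ring neighbours are C3 and C7. C3 bears a cyclopropyl group and no hydrogen, and its ring neighbours are C8 and C6. Each of C6, C4 and C7 bears one hydrogen. Si2 bears three hydrogens, and its one bond to the ring goes to C8.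

Now compare the two ends of the arrow. Si2 stands on C8 on the left and on C3 on the right, so the silyl group passes to the neighbouring ring carbon, the one that bears the cyclopropyl group. One new bond, Si2-C3, forms, and one bond, Si2-C8, breaks. The double bonds in the ring change places as well. C8-C7 rises to a double bond and C6-C4 rises to a double bond, while C3-C6 drops to a single bond and C4-C7 drops to a single bond.

The right-hand structure is again a five-membered ring of carbon atoms with two double bonds. C3 is now the saturated carbon, and it bears both the silyl group and the cyclopropyl group. C8 keeps its hydrogen and is now a double-bond carbon beside C3. C3 and C8 stay joined by a single bond on both sides of the arrow.

Now follow the path from one drawing to the other, with the two bonds at Si2 in view.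

How far a bond has come means the share that it has made of its change in Wiberg bond order between the path's two ends; energies are electronic, at B3LYP-D3(BJ)/def2-SVP, in the gas phase, counted from the minimum at the reactant end of the path. 14.3 kcal/mol up to the saddle point, +3.4 kcal/mol from end to end of the path. At the saddle point Si2-C3 measures 2.16 Å (bond order 0.42) and Si2-C8 measures 2.16 Å (bond order 0.43). On the mean the two forming and breaking bonds have come 51% of their way at the saddle point; the 152 steps of its class computed alike show a median of 51%, eight of ten between 49% and 54%: this step lies inside that span. Of these steps the half with a reaction energy of +1.4 kcal/mol or under has its saddle points at a median of 50%, the other half at 52%: in this class the bonds have come less far at the saddle points of the steps with the lower reaction energies; this step is of the half with the higher reaction energies. From class to class: of the 87 classes computed alike, the third whose median reaction energies are the most downhill (-107.9 kcal/mol to -31.5 kcal/mol) has its classes' saddle points at a median of 27%, the middle third 39%, the third at the uphill end (-9.5 kcal/mol to +39.7 kcal/mol) 51%; this step's class, at +1.4 kcal/mol, is of the last third; for related steps textbooks know this direction, the more downhill the earlier the saddle point, as the Hammond postulate.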